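How high is the barrier of this step, and how much does that depend on the way it is calculated?

Start with the drawing, where the labels mark the reacting atoms: `CC(C)[S@@:5](=O)[O:9][CH2:3][CH:2]=[C:4](C)C>>CC(C)[S:5](=O)([C:4](C)(C)[CH:2]=[CH2:3])=[O:9]`. The step drawn here, read from left to right, is a [2,3] rearrangement of an allyl sulfinate to an allyl sulfone. In the reactant, sulfur S5 carries an isopropyl group and a doubly bonded oxygen, and its third bond runs to O9. O9 is joined to the methylene carbon C3, and C3 to the alkene carbon C2, which bears one hydrogen. C2 is double-bonded to C4, the other alkene carbon, which carries two methyl groups. In the step, C3-O9 breaks and C4-S5 forms. C4-C2 drops to a single bond, C2-C3 rises to a double bond, and O9-S5 rises to a double bond. At the saddle point the reacting atoms S5, O9, C3, C2 and C4 form a ring of five atoms. New in the product are a sulfur S5 with two doubly bonded oxygens and a terminal vinyl group, C2 and C3, on C4.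

Counted from the reactant at its lowest located minimum: electronic energies, gas phase, geometries from B3LYP-D3(BJ)/def2-SVP throughout. The barrier of this step: 33.1 kcal/mol at B3LYP-D3(BJ)/def2-SVP; 34.1 kcal/mol at ωB97M-V/def2-TZVP; the move, +1.0 kcal/mol. The median move among 98 steps of its class computed alike is +0.7 kcal/mol; eight of ten are found in the span from -0.7 kcal/mol to +1.6 kcal/mol: this step lies inside that span. The class's median move, +0.7 kcal/mol, is smaller than the allowance, so it is the allowance that counts; on a next step computed alike the B3LYP-D3(BJ)/def2-SVP barrier and the class's median together estimate the barrier that ωB97M-V/def2-TZVP would give, allowance 1.4 kcal/mol: eight of ten or more of the counted steps lay inside. By themselves this step's two barriers differ by 1.0 kcal/mol; the class's median added gives a sum of 33.8 kcal/mol, 0.3 kcal/mol away: within the allowance. This step is itself among the 98 steps counted.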